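`[Pd+:6](<-[P:2](C(C)C)(C(C)C)C(C)C)(<-[OH:5][B-:3]1([c:4]2ccc(cc2)F)OCCO1)[c:1]1[nH]c(/C=C2/c3c(ccc(F)c3)NC2=O)c(C)c1NC(=O)[C@H]1NCCC1`

Around Pd6 sit the pyrrole ring through C1, the phosphorus atom P2 and the hydroxyl oxygen O5, which leads on to the boron atom B3: `[Pd+:6](<-[P:2](C(C)C)(C(C)C)C(C)C)(<-[OH:5][B-:3]1([c:4]2ccc(cc2)F)OCCO1)[c:1]1[nH]c(/C=C2/c3c(ccc(F)c3)NC2=O)c(C)c1NC(=O)[C@H]1NCCC1>>[Pd:6]([c:1]1[nH]c(c(c1NC(=O)[C@H]1NCCC1)C)/C=C1/c2c(ccc(F)c2)NC1=O)(<-[P:2](C(C)C)(C(C)C)C(C)C)(<-[OH:5][B:3]1OCCO1)[c:4]1ccc(cc1)F`. Pd6 carries triisopropylphosphine through P2. The neural network potential OrbMol v2 gave both geometries and energies. The pyrrole ring is fully substituted at carbon: C1 stands beside the ring nitrogen, the next carbon bears an amide nitrogen acylated by a proline unit, the one after it a methyl group, and the last, on the other side of the ring nitrogen, a one-carbon link to a fluorinated oxindole. B3 belongs to a five-membered ring with two oxygens and a two-carbon bridge, and it also holds O5 and, through C4, a para-fluorophenyl ring. The drawing marks Pd6 with a positive charge and B3 with a negative one at the start; both marks are gone at the end. The oxindole, the methyl group and the amide keep all their bonds across the step. Which group moves? The step is an aryl transfer from boron to palladium (a transmetalation). Where does C4 stand before anything happens? The drawing leaves it out, but C4 bridges B3 and Pd6 from the start. What changes at that carbon? The bond Pd6-C4 is completed, and C4-B3 is lost. Pd6-C4 is 2.33 Å at the start, 2.13 Å at the transition state and 2.04 Å at the end. C4-B3 goes from 1.65 Å at the start to 2.03 Å at the saddle point. How are the neighbours of the metal arranged along the way? At the transition state the four atoms on Pd6 pair off, C4 across from P2 and O5 across from C1. At the start the angle C1-Pd6-O5 is 168°, at the transition state 167°, at the end 171°. Pd6-O5 passes from 2.13 Å at the start to 2.16 Å in the transition structure. Pd6-P2 is 2.27 Å at the start, 2.34 Å at the saddle point and 2.41 Å at the end. What happens at the boron centre? B3-O5 goes from 1.54 Å at the start to 1.46 Å at the saddle and to 1.39 Å at the end. The total of the angles between the oxygens at B3 is 328° at the start, 344° in the transition state and 360° at the end. The potential imitates ωB97M-V with def2-TZVPD. And what does the passage cost? The zero is the starting minimum, with gas-phase electronic energy. The step takes a climb of 10.8 kcal/mol to the saddle point. The path began from one starting conformer. The second minimum sits 1.9 kcal/mol below the first. The end then faces a return barrier of 12.7 kcal/mol. No further arrangement of the groups round palladium was computed.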